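Groups at the reacting atoms, as drawn. In `FC(F)(F)[C:9]#[N+:8][S-:3]` a trifluoromethyl group sits on C9, and the chain of heavy atoms runs on from C9 through N8 to S3, where it ends. In `CC[C:1](C1CC1)=[O:4]` C1 carries an ethyl group and a cyclopropyl group, and O4 sits on C1 as the carbonyl oxygen. The step leads to `CC[C@:1]1(C2CC2)[S:3][N:8]=[C:9](C(F)(F)F)[O:4]1`.

As drawn, from left to right, this step is a 1,3-dipolar cycloaddition of a nitrile sulfide to a carbonyl group.

Worth noting for later: the drawing of the nitrile sulfide has formal charges, plus on N8 and minus on S3. C9 has a triple bond to N8, and N8 has a single bond to S3. S3 carries nothing else, and neither does N8. The other molecule is a plain ketone, uncharged as drawn, with C1 bonded to O4 and to one carbon each of the ethyl group and the cyclopropyl group, and with no hydrogen on C1. The three-membered ring of the cyclopropyl group is drawn intact on both sides of the arrow, and the ethyl and trifluoromethyl groups stay where they are too.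

Now the bonds. Each partner reacts at two atoms: C9 and S3 at the ends of the nitrile sulfide, C1 and O4 in the carbonyl group. Two bonds form. C9-O4 is new, joining the nitrile carbon to the carbonyl oxygen. S3-C1 is new, joining the sulfur to the carbonyl carbon. O4-C1 drops to a single bond, and C9-N8 goes from triple as drawn to double as drawn.

What is new in the product is a five-membered ring of C1, S3, N8, C9 and O4, with no formal charges left. C1 now bears the ethyl group, the cyclopropyl group, S3 and O4, four different substituents, and the product is drawn as one configuration at that carbon. C9 now bears O4 beside its trifluoromethyl group.

Both barriers count from the separated molecules, at B3LYP-D3(BJ)/def2-SVP, with geometries and harmonic frequencies of that level, as ideal gases at 298.15 K and 1 atm each; in this class two molecules meet at the saddle point. A Gibbs free energy of activation adds to the electronic barrier the changes in zero-point energy, thermal enthalpy and, times minus the temperature, entropy. The barrier goes from 3.7 kcal/mol in electronic energy to 18.0 kcal/mol in free energy: by +14.3 kcal/mol. Two molecules become one unit at the saddle point, so free motion turns into vibration: the entropy term alone comes to +13.7 kcal/mol. Four in five of 42 counted reactions of the class show a correction from +12.3 kcal/mol to +15.1 kcal/mol, median +13.8 kcal/mol; here it lies inside that range. Among these reactions a correction of +13.8 kcal/mol brought the electronic barrier to the one in free energy, within a margin of 1.5 kcal/mol, in at least four cases in five. This reaction's own sum, 17.5 kcal/mol, misses the computed 18.0 kcal/mol by 0.5 kcal/mol: inside the margin.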